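In `C/[N:5]=[N+:6](/C)[O-:9]`, N5 and N6 each carry a methyl group, O9 is bonded to N6, and the formal charges stand on N6 (positive) and O9 (negative). In `[CH2:4]=[CH:2]C(=O)OC`, the ester group stands on C2, and C4 is the unsubstituted methylene end of the double bond. The drawn product is `COC(=O)[C@@H:2]1[CH2:4][N:5](C)[N:6](C)[O:9]1`. In it, N5-C4 forms and O9-C2 forms. A five-membered ring of C2, O9, N6, N5 and C4 closes, with the ester group on C2. N5-N6 drops to a single bond, and C4-C2 drops to a single bond.

At the saddle point, the reacting atoms form a ring of five atoms, and its shape is exo, with the ester carbonyl group s-cis to the reacting C4-C2 double bond. The saddle point and the minima on both sides were optimised at B3LYP-D3(BJ)/def2-SVP in the gas phase, and each further level discussed here is a single point on those geometries. How high is the barrier at the level of the geometries? What does the reaction energy come to? And how far do both numbers differ from level to level?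

For the first two questions a convention is needed: unless something else is named, an energy here is an electronic energy at B3LYP-D3(BJ)/def2-SVP in the gas phase, and a barrier is counted from the separated molecules. The calculation finds a barrier of 18.8 kcal/mol in electronic energy above the separated molecules at B3LYP-D3(BJ)/def2-SVP in the gas phase. For the step as a whole it has a -12.2 kcal/mol reaction energy in electronic energy between the separate, relaxed molecules of the two sides at B3LYP-D3(BJ)/def2-SVP in the gas phase.

The level with the dispersion term taken out comes next, and there the step has a barrier of 26.3 kcal/mol in electronic energy above the separated molecules at B3LYP/def2-SVP//B3LYP-D3(BJ)/def2-SVP in the gas phase. The step as a whole then comes to a -5.5 kcal/mol reaction energy in electronic energy between the separate, relaxed molecules of the two sides at B3LYP/def2-SVP//B3LYP-D3(BJ)/def2-SVP in the gas phase. At B3LYP-D3(BJ)/def2-SVP, in electronic energy, the D3(BJ) dispersion term lowers the barrier, counted from the separated molecules, by 7.5 kcal/mol.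

What does another functional give on the same basis set? The answer is a barrier of 17.6 kcal/mol in electronic energy above the separated molecules at PBE0-D3(BJ)/def2-SVP//B3LYP-D3(BJ)/def2-SVP in the gas phase, and for the whole step a -17.9 kcal/mol reaction energy in electronic energy between the separate, relaxed molecules of the two sides at PBE0-D3(BJ)/def2-SVP//B3LYP-D3(BJ)/def2-SVP in the gas phase. In electronic energy in the gas phase, the change from B3LYP-D3(BJ)/def2-SVP to PBE0-D3(BJ)/def2-SVP//B3LYP-D3(BJ)/def2-SVP lowers the barrier, counted from the separated molecules, by 1.2 kcal/mol.

The next level changes the basis set alone, and the calculation arrives at a barrier of 21.9 kcal/mol in electronic energy above the separated molecules at PBE0-D3(BJ)/def2-TZVP//B3LYP-D3(BJ)/def2-SVP in the gas phase. Beside it stands a -13.3 kcal/mol reaction energy in electronic energy between the separate, relaxed molecules of the two sides at PBE0-D3(BJ)/def2-TZVP//B3LYP-D3(BJ)/def2-SVP in the gas phase. In electronic energy in the gas phase, the change from B3LYP-D3(BJ)/def2-SVP to PBE0-D3(BJ)/def2-TZVP//B3LYP-D3(BJ)/def2-SVP raises the barrier, counted from the separated molecules, by 3.1 kcal/mol.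

Two further functionals remain, each with a basis set of its own. One of them gives a barrier of 24.9 kcal/mol in electronic energy above the separated molecules at M06-2X/def2-TZVP//B3LYP-D3(BJ)/def2-SVP in the gas phase, along with a -15.1 kcal/mol reaction energy in electronic energy between the separate, relaxed molecules of the two sides at M06-2X/def2-TZVP//B3LYP-D3(BJ)/def2-SVP in the gas phase. In electronic energy in the gas phase, the change from B3LYP-D3(BJ)/def2-SVP to M06-2X/def2-TZVP//B3LYP-D3(BJ)/def2-SVP raises the barrier, counted from the separated molecules, by 6.1 kcal/mol.

The last level gives a barrier of 25.0 kcal/mol in electronic energy above the separated molecules at ωB97X-D/6-311+G(d,p)//B3LYP-D3(BJ)/def2-SVP in the gas phase, along with a -12.6 kcal/mol reaction energy in electronic energy between the separate, relaxed molecules of the two sides at ωB97X-D/6-311+G(d,p)//B3LYP-D3(BJ)/def2-SVP in the gas phase. In electronic energy in the gas phase, the change from B3LYP-D3(BJ)/def2-SVP to ωB97X-D/6-311+G(d,p)//B3LYP-D3(BJ)/def2-SVP raises the barrier, counted from the separated molecules, by 6.1 kcal/mol.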